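Two bonds have to be made in `Clc1cccc([C:5]#[N+:6][O-:1])c1.FC(F)(F)[C:3]#[C:9]C(F)(F)F>>FC(F)(F)[c:3]1[c:5](-c2cccc(Cl)c2)[n:6][o:1][c:9]1C(F)(F)F`: C5-C3 and O1-C9. Nothing has to be broken outright: every link drawn in the two starting molecules is still there in the product, though some of them change in kind. As drawn, from left to right, this step is a 1,3-dipolar cycloaddition of a nitrile oxide to an alkyne.

Start with the drawing. In `Clc1cccc([C:5]#[N+:6][O-:1])c1`, C5 is tied by a triple bond to N6, and N6 by a single bond to O1; N6 carries the formal plus charge and O1 the formal minus. C5 also holds a benzene ring with a chlorine at the meta position. The other molecule, `FC(F)(F)[C:3]#[C:9]C(F)(F)F`, is short and symmetrical: C3 and C9 are joined by a triple bond, and each carries one trifluoromethyl group. Both ends of that triple bond carry the same group, so only one product can be drawn from this pair.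

The product `FC(F)(F)[c:3]1[c:5](-c2cccc(Cl)c2)[n:6][o:1][c:9]1C(F)(F)F` has a five-membered ring. Going round it, the atoms run C3, C5, N6, O1, C9 and back to C3. The chlorinated benzene ring stays on C5, and the trifluoromethyl groups stay on C3 and C9. So the two ends of the chain C5, N6, O1 reach across to the two ends of the triple bond. C3-C9 and C5-N6 are triple bonds on the left and ring bonds on the right. For a chemist planning this, the drawing settles which atoms meet; what it leaves open is the energy needed and where the top of the climb lies.

The path runs in one stage. For the energies, what follows is electronic energy at B3LYP-D3(BJ)/def2-SVP in the gas phase, with each barrier counted from the complex of the two partners, wherever nothing else is named. For the bonds, the bond orders are of Wiberg's kind, in the IAO basis.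

The atoms to watch are C5 and C3 on one side, O1 and C9 on the other. Once 3% of the stretch of the path in which the bonds change lies behind, the electronic energy at B3LYP-D3(BJ)/def2-SVP in the gas phase has come to 8.4 kcal/mol above the complex of the two partners; C5-C3 measures 2.61 Å (bond order 0.06), O1-C9 measures 2.42 Å (0.08).

How high is the climb on the way to closing C5-C3 and O1-C9? The climb comes out as a 12.1 kcal/mol barrier at B3LYP-D3(BJ)/def2-SVP in the gas phase, in electronic energy, above the complex of the two partners. Beside it stands a 13.4 kcal/mol barrier at ωB97M-V/def2-TZVP//B3LYP-D3(BJ)/def2-SVP in the gas phase, in electronic energy, above the complex of the two partners.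

Where does the transition state lie? The transition state comes at 29% of the stretch of the path in which the bonds change.

How far have C5-C3 and O1-C9 come by then? Early or late is judged here by the bond orders: on average the two forming bonds have come 19% of their way at the transition state (early under 40%, late over 60%), which makes it early; the place on the way, in per cent of the stretch, is a second measure.

Now the two distances, C5-C3 and O1-C9, at that spot. Once 29% of the stretch of the path in which the bonds change lies behind, the electronic energy at B3LYP-D3(BJ)/def2-SVP in the gas phase has come to 12.1 kcal/mol above the complex of the two partners; C5-C3 measures 2.30 Å (bond order 0.23), O1-C9 measures 2.18 Å (0.23).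

From the point at 29% of that stretch the energy has 89.7 kcal/mol yet to fall to the minimum at the product end of the path. The calculation gives a reaction energy of -77.6 kcal/mol at B3LYP-D3(BJ)/def2-SVP in the gas phase, in electronic energy, between the minima at the two ends of the path.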